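`CO/[CH:4]=[CH:1]/COC/[CH:6]=[CH:2]/[C:9](F)=[CH2:5]`

The methoxy group sits on C4, at one end of the double bond C4-C1. C1 carries a methylene, and from it a chain of an ether oxygen and a second methylene runs on to C6. C6 is double-bonded to C2, C2 is joined to C9, and C9 bears the fluorine and a double bond to the terminal methylene C5. The step as drawn is `CO/[CH:4]=[CH:1]/COC/[CH:6]=[CH:2]/[C:9](F)=[CH2:5]>>CO[C@@H:4]1[CH2:5][C:9](F)=[CH:2][C@H:6]2COC[C@H:1]21`. The step drawn here, read from left to right, is an intramolecular Diels-Alder reaction. Two bonds form, C5-C4 and C6-C1. C9-C2 rises to a double bond, C5-C9 drops to a single bond, C2-C6 drops to a single bond and C4-C1 drops to a single bond. The product holds a five-membered ring with the ether oxygen in it, fused to a six-membered ring of carbons.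

The forecaster reasoned that the methoxy group would make C1 the nucleophilic end of its double bond. The forecaster thought the fluorine on C9 would make the four-carbon unit a poorer donor. The forecaster argued that the short chain would hold C1 and C6 close. From this one would expect C6-C1 to change before C5-C4, with C6-C1 the more advanced bond at the transition state. The forecaster expected a single stage with no intermediate. The transition state should sit midway between reactant and product. The forecaster judged that the main cost of the barrier would be bringing the four-carbon unit and the chain into the reacting geometry, and that the methoxy group would lower it.

The setting, unless another is named: electronic energy, B3LYP-D3(BJ)/def2-SVP, the gas phase, with a barrier measured from the minimum at the reactant end of the path. By bond order is meant the Wiberg bond order in the IAO basis, by charge the IAO charge. Along the path, the bonds to watch are C5-C4 and C6-C1. 3% into the stretch of the path in which the bonds change, the electronic energy at B3LYP-D3(BJ)/def2-SVP in the gas phase stands at 13.3 kcal/mol above the minimum at the reactant end of the path; C5-C4 is 2.68 Å long (bond order 0.06), C6-C1 is 2.59 Å long (0.06).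

Where does the transition state lie? The transition state is reached at 45% of the stretch of the path in which the bonds change. The blind forecast that the transition state would be central does not hold: at the transition state the two forming bonds stand, on average, at 38% of their change in bond order; under 40% counts as early and over 60% as late, so it is early; the per cent of the stretch measures something else, the place on the way.

How high is the climb? The calculation gives a barrier that comes to 31.1 kcal/mol in electronic energy above the minimum at the reactant end of the path at ωB97M-V/def2-TZVP//B3LYP-D3(BJ)/def2-SVP in the gas phase. Beside it stands a barrier that comes to 25.8 kcal/mol in electronic energy above the minimum at the reactant end of the path at B3LYP-D3(BJ)/def2-SVP in the gas phase. The blind forecast of 24.0 kcal/mol for the barrier in electronic energy above the minimum at the reactant end of the path at B3LYP-D3(BJ)/def2-SVP in the gas phase was 1.8 kcal/mol too low, which counts as a hit.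

Do C5-C4 and C6-C1 change together or one after the other? The blind forecast that C6-C1 would change before C5-C4 along the path does not hold: along the path C6-C1 and C5-C4 change together. C6-C1 has made half of its change by 52% of the stretch of the path in which the bonds change, and C5-C4 has made half of its change by 54% of that stretch. The blind forecast that the path would run in one stage holds: along the path the bonds change in one stage.

The bonds to read again are C5-C4 and C6-C1. 75% into the stretch of the path in which the bonds change, the electronic energy at B3LYP-D3(BJ)/def2-SVP in the gas phase stands at 9.0 kcal/mol above the minimum at the reactant end of the path; C5-C4 is 1.93 Å long (bond order 0.77), C6-C1 is 1.89 Å long (0.79). The point at 75% of that stretch is not the path's end: its energy stands 42.8 kcal/mol above the minimum at the product end of the path. For the whole step the calculation arrives at a reaction energy that comes to -33.8 kcal/mol in electronic energy between the minima at the two ends of the path at B3LYP-D3(BJ)/def2-SVP in the gas phase.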